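`CS[CH:4]=[C:1]=O.C[C:7]1=[CH:6]C1`

Which bonds have to be made and broken between C4, C1, C6 and C7 in `CS[CH:4]=[C:1]=O.C[C:7]1=[CH:6]C1>>CS[C@@H:4]1[C:1](=O)[C@H:6]2C[C@@:7]12C`?

As drawn, from left to right, this step is a [2+2] cycloaddition of a ketene with an alkene to a cyclobutanone.

Two bonds form, C4-C7 and C1-C6, and no bond breaks in the drawing. C4-C1 drops to a single bond, and C6-C7 drops to a single bond.

Now take the two molecules one at a time. The ketene `CS[CH:4]=[C:1]=O` is a row of three heavy atoms, C4, C1 and oxygen, joined by two double bonds. C1 carries nothing beyond those two double bonds. C4 carries one hydrogen and a sulfur atom, and that sulfur carries a methyl group.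

The alkene `C[C:7]1=[CH:6]C1` is a three-membered ring of C6, C7 and one methylene carbon, with the double bond between C6 and C7 inside the ring. C7 carries a methyl group and C6 carries one hydrogen.

The pairing of the reacting atoms is fixed by the labels: C4, the carbon with the sulfur, joins C7, the carbon with the methyl group, and the carbonyl carbon C1 joins C6, the carbon with the hydrogen. The sulfur, both methyl groups and the methylene carbon keep their bonds as drawn.

New in the product `CS[C@@H:4]1[C:1](=O)[C@H:6]2C[C@@:7]12C` is a four-membered ring of C4, C1, C6 and C7, which shares the C6-C7 bond with the three-membered ring of the alkene. In that ring C1 bears the carbonyl oxygen, C4 its hydrogen and sulfur, C6 its hydrogen and C7 its methyl group. The product as drawn has a defined configuration at C4, C6 and C7.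

Gas phase, electronic energies, barriers from the separated molecules; the geometries come from B3LYP-D3(BJ)/def2-SVP. At B3LYP-D3(BJ)/def2-SVP this step's barrier is 9.4 kcal/mol, at B3LYP-D3(BJ)/def2-TZVP 11.6 kcal/mol: a move by +2.2 kcal/mol. Of its class 87 steps are computed alike: for them that move has a median of +2.9 kcal/mol, and eight of ten lie between +2.0 kcal/mol and +4.0 kcal/mol: this step lies inside that span. Add the class's median to a barrier at B3LYP-D3(BJ)/def2-SVP: in eight of ten or more of these steps the sum lay within 1.1 kcal/mol of the barrier at B3LYP-D3(BJ)/def2-TZVP; on a next step of the class allow for as much. For this step the sum is 12.3 kcal/mol and the barrier at B3LYP-D3(BJ)/def2-TZVP 11.6 kcal/mol: 0.7 kcal/mol apart, within the allowance; without the median added the miss is 2.2 kcal/mol; this step is one of the 87 steps counted.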